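The bonds to be made and broken carry their atom labels in `CCOC(=O)[C:2]1=[CH:1][CH2:5][C:3]1=O>>CCOC(=O)[C:2]([CH:1]=[CH2:5])=[C:3]=O`. The step drawn here, read from left to right, is an electrocyclic ring opening of a cyclobutenone to a vinylketene. The reactant holds a four-membered carbon ring, running C2, C1, C5, C3, with a double bond between C2 and C1. C2 bears the ethyl ester group, C3 a ketone oxygen, C1 one hydrogen and C5 two hydrogens. The one bond that breaks is C3-C5, the ring bond joining the ketone carbon to the methylene carbon. No bond forms between atoms that are apart in the reactant. C2-C1 drops to a single bond. C3-C2 rises to a double bond, and C1-C5 rises to a double bond. The product is an open chain in which C1 and C5 make up a vinyl group on C2, with C5 as its methylene end. C3 stands in the ketene unit between C2 and its oxygen. Barriers are told in electronic energy, at B3LYP-D3(BJ)/def2-SVP; the zero of every barrier is the reactant at its lowest located minimum; every structure stays as optimised in the gas phase; a solvent model changes the energy alone. In the gas phase this step's barrier is 22.7 kcal/mol; in a conductor-like polarizable continuum model of toluene it is 23.6 kcal/mol: a change of +0.9 kcal/mol. Among the steps counted for the class, 919 in all, the same change of medium shifts the barrier by +0.8 kcal/mol in the median, and by +0.3 kcal/mol to +1.1 kcal/mol in eight of ten; this step belongs to those counted and lies within that span. If a further step of this class is in question, to get the barrier in the conductor-like model of toluene, add 0.8 kcal/mol to the one in the gas phase; the margin that goes with the estimate is 0.5 kcal/mol, the span's greatest distance from the median; the margin takes up the spread of the shift: how near a continuum model comes to a real solvent is another matter; at 0.5 kcal/mol the margin is over half of the median's 0.8 kcal/mol: the rule says which way the barrier shifts rather than how far. For the step at hand, 22.7 kcal/mol plus 0.8 kcal/mol gives 23.5 kcal/mol, and the calculation in the conductor-like model of toluene has 23.6 kcal/mol, so that 0.1 kcal/mol lies between the two, inside the margin; without the 0.8 kcal/mol of the rule the gap is 0.9 kcal/mol.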